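`O=c1o[cH:8][cH:2][cH:6][cH:1]1.COC(=O)[C:9](F)=[CH2:7]`

Which bonds have to be made and broken at C1, C7, C8 and C9 in `O=c1o[cH:8][cH:2][cH:6][cH:1]1.COC(=O)[C:9](F)=[CH2:7]>>COC(=O)[C@@:9]1(F)[C@@H:8]2OC(=O)[C@@H:1]([CH:6]=[CH:2]2)[CH2:7]1`?

As drawn, from left to right, this step is a Diels-Alder reaction of a 2-pyrone with an alkene.

What are the two molecules on the left? One is the pyrone, a six-membered ring of five carbons and one oxygen, with a carbonyl group on the ring carbon beside that oxygen. The other is a methyl ester of a fluorinated alkene.

Which bonds are new on the right? C1-C7 forms, and C8-C9 forms. The two molecules are joined at both ends of the alkene, and the two new bonds close a six-membered ring of carbons.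

Which bonds are gone? No pair of atoms bonded on the left is parted on the right; what goes is double bonds. C7-C9 drops to a single bond. In the ring as drawn with alternating bonds, C1-C6 drops to a single bond, C2-C8 drops to a single bond, and C6-C2 rises to a double bond.

What sits at the reacting atoms? C8 carries the ring oxygen and one hydrogen, and C1 carries the carbonyl carbon and one hydrogen. C7 is a methylene end, and C9 bears the fluorine and the ester group.

What stands on the right? It is one molecule, a bridged bicyclic lactone, and C1, C8 and C9 are drawn as stereocentres.

In this class two molecules become one; the level is B3LYP-D3(BJ)/def2-SVP in the gas phase, for geometries and harmonic frequencies too; both reaction energies are taken between the separate, relaxed molecules of the two sides, the reactant side's energy being taken off the product side's; each species counts as an ideal gas at 1 atm, 298.15 K. This step has an electronic reaction energy of -24.0 kcal/mol; in free energy it stands at -6.3 kcal/mol: a correction of +17.7 kcal/mol. The entropy term alone comes to +14.6 kcal/mol: the product is one molecule where two moved and turned freely, and that motion is now vibration; the rest of the correction, +3.1 kcal/mol, is zero-point energy and thermal enthalpy.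

Over all 22,021 computed steps in which two molecules become one, whatever their class, none larger than 28 non-hydrogen atoms, the median correction is +18.1 kcal/mol, four in five from +16.1 kcal/mol to +19.7 kcal/mol; where no class is known, add 18.1 kcal/mol to the electronic reaction energy and keep a margin of 2.0 kcal/mol. The margin is too narrow for some kinds of joining, though, whose correction is only about 15 kcal/mol. Set apart as this class, 317 counted steps show a median correction of +18.8 kcal/mol, with +18.1 kcal/mol to +19.5 kcal/mol for four in five; this step lies under that range. The finer rule puts the reaction energy in free energy of a further step of the class at its electronic reaction energy plus 18.8 kcal/mol, margin 0.7 kcal/mol (how far that range reaches from its median); what the margin covers is the correction's spread, not the error of a reaction energy.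

For this step the count of molecules alone leads to -5.9 kcal/mol, the calculation to -6.3 kcal/mol: a gap of 0.4 kcal/mol, inside the count's margin of 2.0 kcal/mol. By the class's rule the estimate is -24.0 kcal/mol plus 18.8 kcal/mol, or -5.2 kcal/mol: a gap of 1.1 kcal/mol to the computed -6.3 kcal/mol, outside that rule's margin of 0.7 kcal/mol; on this step the rule by the count of molecules is the closer of the two.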